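`CC[S@@:5]([CH2:3][CH3:8])=[N:6]C(=O)c1ccccc1Cl`

S5 carries two ethyl groups and is drawn with a double bond to N6. N6 bears a benzoyl group, and that ring has a chlorine on the carbon next to the one holding the carbonyl group. One ethyl group does the reacting: C3 is its methylene carbon, bound to S5, and C8 is its methyl carbon, which holds H8. N6 is the atom on the other side of S5. The step as drawn is `CC[S@@:5]([CH2:3][CH3:8])=[N:6]C(=O)c1ccccc1Cl>>[CH2:8]=[CH2:3].CC[S:5][NH:6]C(=O)c1ccccc1Cl`.

Which bonds have to change between these two sides? H8 ends on N6, so H8-C8 breaks and H8-N6 forms. C3 parts from S5, so C3-S5 breaks as well, and C8-C3 rises to a double bond. On the right, S5 keeps the other ethyl group and a single bond to N6. The step drawn here, read from left to right, is a syn elimination of a sulfilimine over five centres, the nitrogen taking the beta hydrogen, giving an alkene and a sulfenamide.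

The saddle point and the minima on both sides were optimised at B3LYP-D3(BJ)/def2-SVP, and the other levels here are single points on those geometries. What follows is electronic energy at B3LYP-D3(BJ)/def2-SVP in the gas phase, with each barrier counted from the reactant at its lowest located minimum, wherever nothing else is named.

How high does the saddle point stand at the level of its own geometry? The calculation finds a barrier of 24.5 kcal/mol above the reactant at its lowest located minimum, in electronic energy at B3LYP-D3(BJ)/def2-SVP in the gas phase. And what separates the two sides of the step? Here the answer is a -1.6 kcal/mol reaction energy between the separate, relaxed molecules of the two sides, in electronic energy at B3LYP-D3(BJ)/def2-SVP in the gas phase.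

What comes of changing the functional while the basis set stays? The single point on the same saddle point returns a barrier of 28.9 kcal/mol above the reactant at its lowest located minimum, in electronic energy at ωB97X-D/def2-SVP//B3LYP-D3(BJ)/def2-SVP in the gas phase. In electronic energy in the gas phase, the change from B3LYP-D3(BJ)/def2-SVP to ωB97X-D/def2-SVP//B3LYP-D3(BJ)/def2-SVP raises the barrier, counted from the reactant at its lowest located minimum, by 4.4 kcal/mol. What of the two sides there? Their single points give a -1.7 kcal/mol reaction energy between the separate, relaxed molecules of the two sides, in electronic energy at ωB97X-D/def2-SVP//B3LYP-D3(BJ)/def2-SVP in the gas phase.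

The remaining level keeps that functional and takes the other basis set. Which barrier belongs to it? The saddle point now comes out with a barrier of 33.8 kcal/mol above the reactant at its lowest located minimum, in electronic energy at ωB97X-D/def2-TZVP//B3LYP-D3(BJ)/def2-SVP in the gas phase. In electronic energy in the gas phase, the change from B3LYP-D3(BJ)/def2-SVP to ωB97X-D/def2-TZVP//B3LYP-D3(BJ)/def2-SVP raises the barrier, counted from the reactant at its lowest located minimum, by 9.3 kcal/mol. And the two sides of the step? For them the calculation has a 3.0 kcal/mol reaction energy between the separate, relaxed molecules of the two sides, in electronic energy at ωB97X-D/def2-TZVP//B3LYP-D3(BJ)/def2-SVP in the gas phase.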